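On the board we have `N[C:9]1=[C:5](N)C[O:11][C:12]1=[O:10]>>N[C:9](=[C:12]=[O:10])[C:5]1(N)C[O:11]1` and, to its right, `C[C@]1(C#N)[NH:2][CH2:4]1>>C[C@]1(C#N)[NH2+:2][CH-:4]1`. Do the barrier for contracting a diamino lactone to an epoxide that carries a ketene and the barrier for shifting a hydrogen from carbon to nitrogen in a cyano aziridine lie close to each other, in electronic energy and also in free energy?

We take the first reaction atom by atom. Its reactant is `N[C:9]1=[C:5](N)C[O:11][C:12]1=[O:10]`. We are looking at an unsaturated lactone, a ring of five atoms made of four carbons and one oxygen. Going round by label, C12 is the carbonyl carbon, O10 is double-bonded to it from outside the ring, and O11 is the ring oxygen next to it. O11 leads on to an unlabelled methylene group, the methylene group leads to C5, and C5 is double-bonded to C9, which brings us back to C12. C5 and C9 each bear an amino group. Now we mark the changes. In the lactone C12-O11 breaks, and the ester link opens. C5-O11 forms, and the oxygen is now tied to the alkene carbon next to its own methylene group. C9-C5 drops to a single bond, and C12-C9 rises to a double bond. O10 is double-bonded to C12 in both drawings. The product is `N[C:9](=[C:12]=[O:10])[C:5]1(N)C[O:11]1`. O11, C5 and the methylene carbon make up an epoxide. C9, C12 and O10 stand in a row with two cumulated double bonds, which is a ketene, and C9 is attached to C5 by a single bond. Both amino groups are where they were, one on C5 and one on C9. The product holds a ring of three atoms where the reactant held a ring of five. At the transition state four of the five named atoms, C5, O11, C12 and C9, form a ring, and O10 lies outside it.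

Now the second reaction, whose reactant is `C[C@]1(C#N)[NH:2][CH2:4]1`. We are looking at an aziridine, a ring of three atoms made of two carbons and one nitrogen. N2 is the ring nitrogen and carries one hydrogen. C4 is the ring methylene carbon, and H4 is one of its two hydrogens. The third ring atom is an unlabelled carbon, a stereocentre that bears a methyl group and a cyano group. In the aziridine C4-H4 breaks and N2-H4 forms, and the hydrogen passes between two ring atoms that are bonded to each other. The product is `C[C@]1(C#N)[NH2+:2][CH-:4]1`. N2 now holds two hydrogens and a formal positive charge, and C4 holds one hydrogen and a formal negative charge. The ring, the methyl group and the cyano group are drawn just where they stood at the start.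

Where are the two alike? Each contains nitrogen, each has a ring of three atoms somewhere in its drawing, and each has one bond that forms and one that breaks. Where do they part? The lactone trades one ring for another and re-sorts its double bonds, and all its atoms are drawn free of formal charge on both sides. The aziridine keeps its ring and every bond between its heavy atoms, and it ends with two formal charges on neighbouring atoms. One molecule has two oxygens and two amino groups; the other has a cyano group, a methyl group and a stereocentre.

Reading the two lists of changing bonds side by side, one or more of the bonds that form or break in the second reaction end at a hydrogen atom, in the first reaction none does; both start from one molecule and end as one.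

The level is ωB97M-V/def2-TZVP on geometries from B3LYP-D3(BJ)/def2-SVP in the gas phase throughout; each barrier is counted from the minimum at the reactant end of the path. Zero-point and thermal terms come from a frequency calculation at B3LYP-D3(BJ)/def2-SVP, at 298.15 K. For the first reaction, in kcal/mol: 67.5 in electronic energy, 65.0 with zero-point energy, 65.2 as an enthalpy, 64.8 as a free energy (harmonic, 1 atm), 64.9 as a free energy (low modes after Grimme, 1 M). From electronic energy to free energy, the second reaction's barrier in kcal/mol reads 68.2 (electronic energy), 64.5 (zero-point energy added), 64.5 (enthalpy), 64.5 (free energy, harmonic, 1 atm), 64.5 (free energy, low modes after Grimme, 1 M). From 1 atm to 1 M neither free-energy barrier moves: in each reaction one species becomes one saddle point. Apart from the standard state, the last step moves the first reaction's barrier by about 0.0 and the second's by about 0.0 kcal/mol: the low modes' treatment after Grimme.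

Back to the lactone that turns into a ketene and the aziridine that moves a hydrogen: the two barriers lie within 1.0 kcal/mol of each other at both ends of the series, in electronic energy and in free energy (low modes after Grimme, 1 M). For the hydrogen shift and the ring contraction in turn, the calculation finds that zero-point energy shifts the second reaction's barrier by -3.7 and the first reaction's by -2.5 kcal/mol; 1.2 kcal/mol lies between the two steps, and the lower one is the second reaction's. Counting bonds to hydrogen off the drawings, we find six in the lactone and six in the aziridine; above 2,500 cm-1 the first reaction has six modes in the reactant and six at the saddle point, the second six and five; in both the first count equals the number of bonds to hydrogen atoms. In the aziridine the bond to hydrogen that breaks is C4-H4. Split between the stiff stretches and everything else, the modes above 2,500 cm-1 move the first reaction's barrier by +0.1 and the second's by -4.6 kcal/mol: the second reaction's part is the lower by 4.7 kcal/mol; all other modes together move the first's by -2.6 and the second's by +0.9 kcal/mol. Across pairs built like ours, one partner with a hydrogen on the move and one with heavy atoms alone, the zero-point step is the lower where a hydrogen is among the atoms whose bonds form or break, as in 79 of 100 pairs of this kind. In the second reaction the bond to hydrogen that is being broken has lost its stiff stretch at the saddle point: that motion has become the way over the barrier; half a quantum of a stretch near 3,000 cm-1, some 4 kcal/mol, is no longer there to be paid. Placed among its relatives, the lactone's rearrangement comes next: -2.5 kcal/mol is the first reaction's zero-point step; the 2,894 reactions from one molecule with no hydrogen among the atoms whose bonds form or break, whose changing bonds close a ring of four, have a median of -1.9, with the first tenth at -3.3 and the last at -0.8 kcal/mol: it lies between the two tenths. Finally the aziridine's shift, set among other hydrogen shifts from carbon to nitrogen: -3.7 kcal/mol is the second reaction's zero-point step; the 624 reactions from one molecule, where a hydrogen goes from carbon to nitrogen, have a median of -3.9, with the first tenth at -4.9 and the last at -3.1 kcal/mol: it lies between the two tenths.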